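Let us take this step together. Begin with what the forecaster could see: the structures, the bonds that change, the level and the medium. It saw no number from the calculation. Here is the reaction, with labels on the reacting atoms: `C1N(c2ncc(cc2Cl)C(=O)OCC)CCN(C(N[C:7](c2ccccc2)=[CH2:9])=O)C1.C[N:3](C)[CH2:8]>>N1(C(N[C:7](c2ccccc2)[CH2:9][CH2:8][N:3](C)C)=O)CCN(CC1)c1ncc(C(OCC)=O)cc1Cl`. The drawing shows an attack of a carbon radical on the methylene carbon of a vinyl arene.

Read the drawing with me. C7 carries the phenyl ring and the urea nitrogen, and C9 is the methylene carbon double-bonded to it. C8 is the radical carbon, bonded to N3, which bears two methyl groups. C9-C8 forms as the new bond, and C9-C7 drops to a single bond.

What can you reason from that alone? The forecaster reasoned that the radical formed at C7 would be well stabilised by the phenyl ring and the urea nitrogen. The forecaster expected an early transition state, with C9-C8 long. The forecaster thought the attacking radical strongly nucleophilic. The forecaster judged that the urea nitrogen would push density into the alkene, so polar assistance should be modest.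

And the height? The forecaster pictured an intrinsic electronic barrier like that of simple alkyl radicals adding to styrene-type alkenes. It reasoned that the electron-rich alkene might put it slightly above them. Counting from the weakly bound partners should add the lost dispersion attraction. The free energy should add a further increment because the soft motions should stiffen as the new bond begins to form.

Now to the calculation: counting starts at the complex of both partners, with gas-phase free energy (298 K, 1 atm, low modes after Grimme). Both geometries and energies stem from OrbMol v2, a neural network potential.

How high is the climb? The computation shows a barrier of 8.1 kcal/mol. The blind forecast of 8.0 kcal/mol for the barrier lies 0.1 kcal/mol under the calculated value. And what separates the two sides? The step carries a -19.8 kcal/mol reaction energy, between the path's two minima. The barrier starts from one arrangement and conformer of the partners, and a lower one may exist.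

Now the geometry. Take the alkene bond: the optimised structures show a C9-C7 length of 1.33 Å at the start of the path, C9-C7 at 1.36 Å in the transition state and C9-C7 at 1.49 Å at the product end of the path. And the bond beside the radical carbon? Here you find N3-C8 measuring 1.37 Å at the path's start, N3-C8 at 1.38 Å in the transition structure and N3-C8 at 1.45 Å at the end of the path.

What about the bond that forms? The calculation places C9-C8 at 1.55 Å at the product end of the path, against C9-C8 at 2.33 Å at the saddle point. The guess of 2.32 Å for C9-C8 is 0.01 Å shorter than the calculated value. The potential was fitted to ωB97M-V in def2-TZVPD.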